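Look at the reacting atoms in `[CH:5]#[N+:2][S-:9].C[C:4]#[CH:7]>>C[c:4]1[s:9][n:2][cH:5][cH:7]1`, and you can read off what each one carries: C5 has a hydrogen, C7 has a hydrogen, and C4 has a methyl group. As drawn, from left to right, this step is a 1,3-dipolar cycloaddition of a nitrile sulfide to an alkyne. What are the molecules? On the left you have `[CH:5]#[N+:2][S-:9]`, the nitrile sulfide, with C5 bound to N2 by a triple bond, N2 bound to S9, a formal plus charge on N2 and a formal minus charge on S9. Its partner `[CH:7]#[C:4]C` is propyne, with a triple bond between C4 and C7. On the right you have `C[c:4]1[cH:7][cH:5][n:2][s:9]1`, an isothiazole with a methyl group, neutral as drawn, and its ring has five atoms. Which bonds are new? C5-C7 forms, and S9-C4 forms. Which are gone? No pair of bonded atoms comes apart. And the triple bonds? C5-N2 is a double bond in the ring on the right, and C7-C4 is a double bond there too. One set of geometries, optimised at B3LYP-D3(BJ)/def2-SVP, serves both levels; the energies are electronic, in the gas phase; by reaction energy is meant the difference between the separate, relaxed molecules of the two sides. This step's reaction energy reads -83.6 kcal/mol at B3LYP-D3(BJ)/def2-SVP and -81.5 kcal/mol at B3LYP-D3(BJ)/def2-TZVP: a shift of +2.1 kcal/mol. Within the class, over 396 counted steps, the shift has its median at +3.0 kcal/mol; +1.8 kcal/mol to +4.3 kcal/mol holds eight of ten; among those counted, this step lies inside that span. For a further step of this class, the reaction energy at B3LYP-D3(BJ)/def2-TZVP is estimated as the one at B3LYP-D3(BJ)/def2-SVP plus 3.0 kcal/mol, usually to within 1.3 kcal/mol, as far as that span reaches from the median; it is the shift's spread that the margin measures: how near either level comes to the true value is another matter. On this step: -83.6 kcal/mol plus 3.0 kcal/mol gives -80.6 kcal/mol; the calculation at B3LYP-D3(BJ)/def2-TZVP has -81.5 kcal/mol; the two values lie 0.9 kcal/mol apart, inside the margin.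

How often such an estimate holds was counted on some computed cases of the class; for further cases it may hold less often.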